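I begin with the drawing: `c1cccc(c1)N1CC[N:7](C[C@H]2NC(O[C@@H]2COC(CCC)=O)=O)CC1.[Br:2][CH2:4]C=C>>O=C(OC[C@H]1OC(=O)N[C@@H]1C[N+:7]1(CCN(CC1)c1ccccc1)[CH2:4]C=C)CCC.[Br-:2]`. N7 sits in a piperazine ring. It carries three carbons: two ring methylenes and the methylene that links it to the oxazolidinone ring. That linked ring has five atoms and carries a carbonyl group. The other nitrogen of the piperazine carries a phenyl group. C4 is a methylene. It bears Br2 on one side and a vinyl group on the other. In the product N7 carries four carbons and a formal positive charge, and bromide stands alone. Between the two sides, N7-C4 forms and C4-Br2 breaks.

In kind, the step is a displacement of halide from an alkyl halide by a tertiary amine.

I put my questions down now. How high is the barrier of this step? What happens to that number when the kind of energy changes? What happens to it when the count begins somewhere else?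

I fix the convention before any energy: the zero is the isolated molecules, in gas-phase electronic energy, unless said otherwise. Both geometries and energies were produced by OrbMol v2 (a neural network potential).

I take the bare number. The step has a barrier that comes to 20.7 kcal/mol above the separated molecules, in electronic energy. The path began from one starting conformer.

Now I change the kind of energy, and I go to free energy. In the treatment of low modes after Grimme, each vibration's entropy lies between that of a harmonic oscillator and that of a free rotor, a softer vibration lies closer to the rotor, and zero-point energy and enthalpy stay harmonic. The barrier measured from the separate molecules grows by 16.5 kcal/mol as free energy (298 K and 1 atm, low modes after Grimme) replaces electronic energy. The step then has a barrier that comes to 37.2 kcal/mol above the isolated molecules, in free energy.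

Next I ask where the count begins. The two molecules can stand apart, or they can lie against each other as a pair. I take the pair. The same saddle point has a barrier that comes to 31.3 kcal/mol above the complex of both partners, in electronic energy. Counting from the complex of the two partners instead of the separated molecules adds 10.6 kcal/mol to the electronic barrier.

I keep the pair and switch the kind of energy once more. The saddle point has a barrier that comes to 33.4 kcal/mol above the partners' complex, in free energy. The potential aims to copy ωB97M-V in def2-TZVPD.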